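`C[C:3]1(C)[O:7][CH:5]=[C:6]1C1OCCO1>>C[C:3](C)=[C:6](C1OCCO1)[CH:5]=[O:7]`

`CCC(=O)[C:6]1=[CH:5][O:7][C:3]1(C)C>>CCC(=O)[C:6]([CH:5]=[O:7])=[C:3](C)C`

The pair shown is made of two reactions of a single class: from left to right as drawn, a four-electron ring opening of a 2H-oxete each time.

Both the 1,3-dioxolan-2-yl member and the propanoyl member start from a four-membered ring with one oxygen atom and two methyl groups on one ring carbon. On each left-hand side, C3 carries those methyl groups and is bonded to O7 and C6, while C5 bears one hydrogen and is joined to O7 by a single bond and to C6 by a double bond. Each right-hand side holds no four-membered ring: it is an unsaturated aldehyde, with C5 as the formyl carbon on C6. The bond changes are the same in both members. O7-C3 breaks and is absent from the right-hand side. O7-C5 rises to a double bond, C6-C3 rises to a double bond, and C5-C6 drops to a single bond. The one group that differs stands on C6, an atom whose bonds change, on the left-hand and the right-hand side alike. In the 1,3-dioxolan-2-yl member it is bound to C6 through the carbon between its two oxygen atoms. In the propanoyl member it is bound to C6 through its carbonyl carbon.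

Neither the level nor the medium changes: each number is a reaction energy at B3LYP-D3(BJ)/def2-SVP in the gas phase; lower means more negative or less positive, and a lower member is named only where the two differ by more than 1.0 kcal/mol; either member's reaction energy is a difference between the reactant and the product, each at its lowest located minimum: right-hand side less left-hand side; neither kind of energy has structures of its own: structures and harmonic frequencies are those of B3LYP-D3(BJ)/def2-SVP; in the free energies the temperature is 298.15 K and each molecule is an ideal gas at 1 atm.

The 1,3-dioxolan-2-yl member's reaction energy in electronic energy amounts to -22.5 kcal/mol, the propanoyl member's to -16.0 kcal/mol: a difference of 6.5 kcal/mol, and the 1,3-dioxolan-2-yl member lies lower.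

For the reaction energy in free energy the calculation returns -23.7 kcal/mol for the 1,3-dioxolan-2-yl member and -17.7 kcal/mol for the propanoyl member: the 1,3-dioxolan-2-yl member is lower in reaction energy by 6.0 kcal/mol.

The propanoyl member's reaction energy less the 1,3-dioxolan-2-yl member's equals the energy of an exchange on paper, in which the propanoyl member's reaction runs forwards and the 1,3-dioxolan-2-yl member's backwards.

The shifts from electronic energy to free energy are -1.2 kcal/mol (the 1,3-dioxolan-2-yl member) and -1.7 kcal/mol (the propanoyl member): the difference goes from +6.5 kcal/mol to +6.0 kcal/mol, a change of 0.5 kcal/mol.

From 264 reactions of this class 368 pairs were formed and counted: a reaction energy shifts by 1.4 kcal/mol in the median, a difference by 0.4 kcal/mol (sizes only); eight in ten differences change by 0.7 kcal/mol at most; of 303 pairs with a lower member in electronic energy, that member is still the lower in free energy in 290, the other one in none, and the call is too close in 13; that count includes this pair.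

Looking ahead to the next pair of this class, estimate the difference in free energy by the one in electronic energy; eight times out of ten the two lie within 0.7 kcal/mol; of the 303 ranked pairs the ranking survives in 290; one reaction energy alone shifts by 1.4 kcal/mol in the median, at least double the 0.4 kcal/mol of a difference; the 0.7 kcal/mol reflects how the differences scatter, not how accurate the harmonic treatment is.

For this pair the rule is off by 0.5 kcal/mol, a miss within the 0.7 kcal/mol that covers eight pairs in ten; the ranking is the same both times: the 1,3-dioxolan-2-yl member lies lower in electronic energy and in free energy.

How often such an estimate holds was counted on some computed cases of the class; for further cases it may hold less often.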